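Notes to self on this one. Start with what the forecaster could see: the structures, the bonds that change, the level, the medium and the question asked. What it lacked was every number from the calculation.

The step as drawn: `C[Si](C)(C)[C:7](/[CH:2]=[CH:3]\[CH3:6])=[CH:4]\C>>C[Si](C)(C)/[C:7](=[CH:2]/[CH:3]=[CH2:6])[CH2:4]C`

As drawn, from left to right, this step is a [1,5]-sigmatropic hydrogen shift.

Reading the left side: C7 carries the trimethylsilyl group and is double-bonded to C4, which bears a methyl group. C7 is also single-bonded to C2, C2 is double-bonded to C3, and C3 holds the methyl carbon C6 with H6 on it. Reading across the arrow, H6-C6 breaks and H6-C4 forms. C7-C4 drops to a single bond and C3-C2 drops to a single bond, while C2-C7 rises to a double bond and C6-C3 rises to a double bond. In the product C6 is a terminal methylene, and C4 with its methyl is an ethyl group on C7.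

From the structures one would expect a thermal shift through a cyclic transition state that carries H6 from C6 to C4. The forecaster reasoned that the chain would fold into a loop to bring the two ends together. It assumed a concerted shift and guessed one figure for the barrier. The forecaster reasoned that the product would lie somewhat above the reactant because a terminal methylene would stand in place of an internal alkene. That imbalance should push the transition state a little past the midpoint, with the forming bond to C4 shorter than the breaking bond to C6. It guessed one length for each of these two bonds. The hydrogen should still be roughly shared between the two ends, and the forecaster concluded that the transition state would be central.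

Now the energies. Unless something else is named, an energy here is an electronic energy at PBE0-D3(BJ)/def2-TZVP on geometries from B3LYP-D3(BJ)/def2-SVP in the gas phase and a barrier is counted from the reactant at its lowest located minimum.

Begin with the surroundings. At B3LYP-D3(BJ)/def2-SVP, in electronic energy, the SMD (solvation model based on density) continuum model of acetonitrile in place of the gas phase moves the barrier, counted from the reactant at its lowest located minimum, by 0.1 kcal/mol: the two values count as about the same. A second check runs the same way: at B3LYP-D3(BJ)/def2-SVP, in electronic energy, the SMD (solvation model based on density) continuum model of toluene in place of the gas phase moves the barrier, counted from the reactant at its lowest located minimum, by 0.0 kcal/mol: the two values count as about the same.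

Next, the choice of method. On the geometries optimised at B3LYP-D3(BJ)/def2-SVP, the saddle point's and those of the minima on both sides, the barrier in electronic energy above the reactant at its lowest located minimum in the gas phase comes to 33.6 kcal/mol at B3LYP-D3(BJ)/def2-SVP, 35.3 kcal/mol at B3LYP-D3(BJ)/6-31G(d), 35.1 kcal/mol at B3LYP-D3(BJ)/def2-TZVP, 37.4 kcal/mol at ωB97X-D/def2-TZVP and 33.0 kcal/mol at PBE0-D3(BJ)/def2-TZVP. The blind forecast of 36.0 kcal/mol for the barrier in electronic energy above the reactant at its lowest located minimum at PBE0-D3(BJ)/def2-TZVP//B3LYP-D3(BJ)/def2-SVP in the gas phase was 3.0 kcal/mol too high.

On to the geometry, beginning on the side that gives up the hydrogen. The optimised reactant has H6-C6 measuring 1.10 Å at the reactant end of the path, and the saddle point has H6-C6 measuring 1.44 Å at the transition state. The forecast of 1.50 Å for H6-C6 was 0.06 Å too long, which counts as a hit.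

Then the receiving side. The optimised product has H6-C4 measuring 1.10 Å at the product end of the path, and the saddle point has H6-C4 measuring 1.42 Å at the transition state. The forecast of 1.43 Å for H6-C4 was 0.01 Å too long, which counts as a hit.

Bonding next. Bond orders are Wiberg bond orders in the IAO basis and charges are IAO charges, at B3LYP-D3(BJ)/def2-SVP. The two bonds to H6 carry a bond order of 0.47 for H6-C4 at the transition state and a bond order of 0.46 for H6-C6. In the carbon chain the saddle point shows a bond order of 1.39 for C6-C3 and a bond order of 1.45 for C3-C2. It also shows a bond order of 1.44 for C2-C7 and a bond order of 1.33 for C7-C4.

Charges, atom by atom, each pair running from reactant to saddle point: H6 has a charge of 0.14 e on H6 at the reactant end of the path and a charge of 0.13 e on H6 at the transition state. C6 has a charge of -0.39 e on C6 at the reactant end of the path and a charge of -0.34 e on C6 at the transition state. C4 has a charge of -0.10 e on C4 at the reactant end of the path and a charge of -0.17 e on C4 at the transition state.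

What about the course of the change? Along the path the bonds change in one stage. Along the path H6-C6 and H6-C4 change together.

How far have the bonds come at the saddle point? H6-C4 has covered 50% of the way to its product bond order at the transition state, and H6-C6 has covered 53% of the way to its product bond order. The two forming and breaking bonds have made 51% of their change in bond order on average. The blind forecast that the transition state would be central holds: the transition state is central.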